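`C/[N:9]=[C:1](C)/[CH:6]=[C:5](/C(F)(F)F)[CH3:3]`

Let us begin with who sits where. N9 carries a methyl group and is doubly bonded to C1. C1 carries a methyl group of its own and is joined to C6, a carbon with one hydrogen. C6 is doubly bonded to C5, and C5 holds two groups: a trifluoromethyl group and the methyl carbon C3, which bears the hydrogen H3 that we are tracking. Here is the step as drawn, with the heavy-atom labels on it: `C/[N:9]=[C:1](C)/[CH:6]=[C:5](/C(F)(F)F)[CH3:3]>>C[NH:9]/[C:1](C)=[CH:6]\[C:5](C(F)(F)F)=[CH2:3]`. Reading across the arrow, we follow H3 along the chain of five heavy atoms from C3 to N9. H3-N9 forms and H3-C3 breaks. C3-C5 rises to a double bond and C6-C1 rises to a double bond, while C5-C6 drops to a single bond and C1-N9 drops to a single bond. The trifluoromethyl group stays on C5, C3 becomes a methylene end, and the methyl groups on N9 and C1 stay in place.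

As drawn, from left to right, this step is a [1,5] sigmatropic shift of hydrogen from a methyl group, cis to the imine carbon and facing the lone pair of nitrogen, to the nitrogen of a 1-azadiene, giving a dienamine.

What do we want to know? How high is the barrier at this one saddle point? From which point do we start counting? What happens to the number when we keep the geometries and change the method? And where does the step end, relative to its start?

Before any height goes on the board, we fix the convention: unless something else is named, an energy here is an electronic energy at ωB97M-V/def2-TZVP on geometries from B3LYP-D3(BJ)/def2-SVP in the gas phase and a barrier is counted from the reactant at its lowest located minimum. The calculation gives a 27.9 kcal/mol barrier above the reactant at its lowest located minimum, in electronic energy at ωB97M-V/def2-TZVP//B3LYP-D3(BJ)/def2-SVP in the gas phase.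

Now the starting point of the count. The path itself begins at a minimum at its reactant end, and that is a starting point of its own. From that minimum the calculation has a 28.2 kcal/mol barrier above the minimum at the reactant end of the path, in electronic energy at ωB97M-V/def2-TZVP//B3LYP-D3(BJ)/def2-SVP in the gas phase.

Next we hold the structures still and change the method. Keeping the structures of the saddle point and of the minima on both sides as B3LYP-D3(BJ)/def2-SVP gave them, the barrier in electronic energy above the reactant at its lowest located minimum in the gas phase is 23.6 kcal/mol at B3LYP-D3(BJ)/def2-SVP, 25.3 kcal/mol at B3LYP-D3(BJ)/def2-TZVP, 27.2 kcal/mol at M06-2X/def2-TZVP and 27.9 kcal/mol at ωB97M-V/def2-TZVP.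

We also want the shifts against the method that produced the geometries. Taking the triple-zeta basis with the same functional, from B3LYP-D3(BJ)/def2-SVP to B3LYP-D3(BJ)/def2-TZVP//B3LYP-D3(BJ)/def2-SVP the barrier, counted from the reactant at its lowest located minimum, rises by 1.7 kcal/mol; both barriers are in electronic energy in the gas phase. Turning to the other functional, from B3LYP-D3(BJ)/def2-SVP to M06-2X/def2-TZVP//B3LYP-D3(BJ)/def2-SVP the barrier, counted from the reactant at its lowest located minimum, rises by 3.6 kcal/mol; both barriers are in electronic energy in the gas phase.

Where does the step lead? The step has a reaction energy that comes to 1.7 kcal/mol between the minima at the two ends of the path, in electronic energy at ωB97M-V/def2-TZVP//B3LYP-D3(BJ)/def2-SVP in the gas phase. It also has a reaction energy that comes to 0.4 kcal/mol between the minima at the two ends of the path, in electronic energy at B3LYP-D3(BJ)/def2-SVP in the gas phase.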